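Which groups sit on or next to the reacting atoms in `N#Cc1ccc(/[CH:1]=[CH:2]/[CH2:7][N:9]=[N+:4]=[N-:6])cc1>>N#Cc1ccc([C@H:1]([CH:2]=[CH2:7])[N:6]=[N+:4]=[N-:9])cc1`? C1 is a vinylic carbon with one hydrogen and a benzene ring, and that ring carries a cyano group para to C1. C2, its partner in the carbon-carbon double bond, has one hydrogen and the methylene carbon C7, and the ring and C7 are drawn trans across that double bond. C7 bears N9, one end of the azide chain. N4 is the centre of that chain, with a formal positive charge. N6 is its free end, with a formal negative charge and no substituent.

As drawn, from left to right, this step is a [3,3]-sigmatropic shift of an allylic azide (Winstein rearrangement).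

Which bonds change between these atoms? N6-C1 forms, and this joins the free end of the azide to the carbon that bears the ring. N9-C7 breaks, and this parts the methylene carbon from the azide. C7-C2 rises to a double bond, and C2-C1 drops to a single bond. The chain of three nitrogens keeps its sequence, and both of its nitrogen-nitrogen links are drawn double on each side of the arrow. The benzene ring and the cyano group stand outside the list of changing bonds, and reactant and product are isomers.

What is new in the product? C1 is now a tetrahedral stereocentre, drawn as one enantiomer, with its hydrogen, the ring, the azide through N6, and a terminal vinyl group made up of C2 and C7. N9 is now the free end of the azide and has the formal negative charge.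

Geometries from B3LYP-D3(BJ)/def2-SVP; on them electronic energies in the gas phase, barriers from the reactant at its lowest located minimum. From B3LYP-D3(BJ)/def2-SVP to ωB97M-V/def2-TZVP this step's barrier goes from 25.9 kcal/mol to 28.3 kcal/mol: by +2.4 kcal/mol. The class's own record, 54 steps computed alike: a median move of +2.5 kcal/mol, eight of ten from +2.2 kcal/mol to +3.3 kcal/mol: this step lies inside that span. The barrier at B3LYP-D3(BJ)/def2-SVP with the class's median added came within 0.8 kcal/mol of the barrier at ωB97M-V/def2-TZVP in eight of ten or more of these steps: allow for as much on a next step of the class. On this step itself 25.9 kcal/mol with the median added gives 28.4 kcal/mol, 0.1 kcal/mol from the 28.3 kcal/mol at ωB97M-V/def2-TZVP: within that allowance; taken as it is, the barrier at B3LYP-D3(BJ)/def2-SVP misses that at ωB97M-V/def2-TZVP by 2.4 kcal/mol; this step is itself among the 54 steps counted.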